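`CCC[C@H:8]1[CH2:7][O:1][C:6]1=O>>CCC[CH:8]=[CH2:7].O=[C:6]=[O:1]`

`O=[C:6]1[O:1][CH2:7][C@H:8]1c1ccccn1>>O=[C:6]=[O:1].c1ccc([CH:8]=[CH2:7])nc1`

Each of the two reactions drawn here, read from left to right, is a loss of carbon dioxide from a beta-lactone ([2+2] cycloreversion to an alkene).

One swap separates the two structures: C8 carries an unbranched propyl chain in the propyl member and a pyridine ring in the 2-pyridyl member, attached through the ring carbon next to the nitrogen. Everything else is shared. Each reactant is a four-membered lactone. Going round the ring: O1 is the ring oxygen, C6 the carbonyl carbon, C8 the substituted stereocentre with its one hydrogen, and C7 a methylene carbon that closes the ring back to O1. C6 also holds the carbonyl oxygen outside the ring.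

Same bond changes in both members: C8-C6 breaks and C7-O1 breaks, which opens the ring into two molecules. C8-C7 rises to a double bond. O1-C6 rises to a double bond as well. The varied group therefore sits directly on a reacting atom, C8, an atom that gives up its bond to C6 and becomes an alkene carbon.

Products: carbon dioxide from C6, O1 and the carbonyl oxygen in both cases, plus an alkene with C7 as its methylene end. That alkene keeps the propyl chain on C8 in the propyl member and the pyridine ring on C8 in the 2-pyridyl member.

Gaps of 1.0 kcal/mol or less are left uncalled; both members' barriers are counted from the reactant at its lowest located minimum; every barrier below is an electronic energy in the gas phase; no structure is optimised anew for either level: the geometries are those of B3LYP-D3(BJ)/def2-SVP.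

At B3LYP/def2-SVP the calculation gives 41.8 kcal/mol for the propyl member and 37.2 kcal/mol for the 2-pyridyl member, a gap of 4.6 kcal/mol with the 2-pyridyl member as the lower.

At B3LYP-D3(BJ)/def2-SVP, the propyl member has a barrier of 40.7 kcal/mol and the 2-pyridyl member one of 36.6 kcal/mol; between the two lies a gap of 4.1 kcal/mol, the 2-pyridyl member being the lower.

The change from B3LYP/def2-SVP to B3LYP-D3(BJ)/def2-SVP moves the propyl member's barrier by -1.1 kcal/mol and the 2-pyridyl member's by -0.6 kcal/mol; the gap, the 2-pyridyl member's barrier less the propyl member's, goes from -4.6 kcal/mol to -4.1 kcal/mol: a move of 0.5 kcal/mol.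

With 196 pairs of 106 reactions of this class counted, 0.7 kcal/mol is the median size of a barrier's move and 0.2 kcal/mol that of a gap's; eight of ten gaps move by 0.4 kcal/mol or less; where the gap is called at B3LYP/def2-SVP, in 147 pairs, the order holds at B3LYP-D3(BJ)/def2-SVP in 144, turns in none and is too close to call in 3; this pair is one of those counted.

Turning to a further pair of the class, what the gap is at B3LYP/def2-SVP serves as the estimate at B3LYP-D3(BJ)/def2-SVP, and 0.4 kcal/mol is what eight of ten keep within; the barriers themselves move at least twice as far: 0.7 kcal/mol in the median against 0.2 kcal/mol; these numbers leave aside how near either level comes to the truth.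

For this pair the gap's move is 0.5 kcal/mol: beyond the 0.4 kcal/mol of eight in ten; and the order stands: the lower barrier is the 2-pyridyl member's at B3LYP/def2-SVP and at B3LYP-D3(BJ)/def2-SVP.

How often such an estimate holds was counted on some computed cases of the class; for further cases it may hold less often.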